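What does a trifluoromethyl group on the end of the diene do to this reaction with an aldehyde?

Let us begin with the drawing, and take the trifluoromethyl member: `FC(F)(F)/[CH:5]=[CH:3]/[CH:2]=[CH2:8].c1cc(C[CH:1]=[O:4])co1>>FC(F)(F)[C@@H:5]1[CH:3]=[CH:2][CH2:8][O:4][C@@H:1]1Cc1ccoc1`. The aldehyde `[O:4]=[CH:1]Cc1ccoc1` is common to both members. The hydrogen member has the plain diene `[CH2:5]=[CH:3][CH:2]=[CH2:8]`, with a methylene end at C5. The one change therefore sits on C5, an atom that gains a bond, and C5 meets C1, the carbonyl carbon that carries the furylmethyl arm. Two bonds form: C5-C1 and C8-O4. C1-O4 drops to a single bond, C5-C3 and C2-C8 drop to single bonds, and C3-C2 rises to a double bond. At the transition state the reacting atoms form a ring of six atoms, endo in both members.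

Here is what a forecaster reasoned from the structures alone. The forecaster expected the diene to pass electrons into the empty orbital of the carbonyl. The forecaster reasoned that the trifluoromethyl group would pull electron density out of the diene and spoil that match. It expected the group to press against the furylmethyl arm as C5-C1 forms. Both effects should point the same way, and the forecaster concluded that the hydrogen member would have the lower barrier by a definite gap.

Unless the sentence names something else, read every energy as electronic energy at ωB97M-V/def2-TZVP on geometries from B3LYP-D3(BJ)/def2-SVP in the gas phase and every barrier as measured from the separated molecules. First the direction: the blind forecast that the hydrogen member would have the lower barrier does not hold: the barrier in electronic energy above the separated molecules at ωB97M-V/def2-TZVP//B3LYP-D3(BJ)/def2-SVP in the gas phase for the trifluoromethyl member, 23.5 kcal/mol, is lower than that for the hydrogen member, 24.7 kcal/mol. The blind forecast of 4.0 kcal/mol for the gap by which the hydrogen member would lie below the other, both barriers taken in electronic energy above the separated molecules at ωB97M-V/def2-TZVP//B3LYP-D3(BJ)/def2-SVP in the gas phase, came out 5.2 kcal/mol too large. Put from one member to the other, the barrier in electronic energy above the separated molecules at ωB97M-V/def2-TZVP//B3LYP-D3(BJ)/def2-SVP in the gas phase of the trifluoromethyl member lies 1.2 kcal/mol below that of the hydrogen member.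

Now look inside the two transition states, and one convention comes along: by bond order is meant the Wiberg bond order in the IAO basis, by charge the IAO charge, at B3LYP-D3(BJ)/def2-SVP. Start at the atom that carries the group: the charge on C5 at the transition state of the trifluoromethyl member, -0.22 e, is more positive than that at the transition state of the hydrogen member, -0.29 e. The other end of the diene carries -0.11 e on C8 at the transition state of the trifluoromethyl member, set beside -0.13 e on C8 at the transition state of the hydrogen member. For the remaining features of the two saddle points, the two members are about the same in the mean share of their change in bond order that the two forming bonds have made, the charge on C1, the charge on O4 and the synchronicity, all at the transition state. As for the place on the path, the transition state is central in both members.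

Then ask where the step ends: the reaction energy in electronic energy between the separate, relaxed molecules of the two sides at ωB97M-V/def2-TZVP//B3LYP-D3(BJ)/def2-SVP in the gas phase for the trifluoromethyl member, -26.5 kcal/mol, is higher than that for the hydrogen member, -28.2 kcal/mol. Finally, compare the two members once more: the barrier in electronic energy above the separated molecules at B3LYP-D3(BJ)/def2-SVP in the gas phase for the trifluoromethyl member, 16.7 kcal/mol, is lower than that for the hydrogen member, 19.2 kcal/mol.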